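How far along its path does the saddle point of this step lie, and where does that stand among the steps of its class?

Start at the reactant end of the path, before any bond has started to change. The reaction as drawn is `COC(=O)[C:7]1=[C:10](C(OC)OC)[O:3][C:5](=[O:4])[C:9]1=[O:8]>>COC(=O)[C:7]([C:10](C(OC)OC)=[O:3])=[C:9]=[O:8].[C-:5]#[O+:4]`. The step drawn here, read from left to right, is a loss of carbon monoxide from a furan-2,3-dione to an alpha-oxoketene.

The reactant `COC(=O)[C:7]1=[C:10](C(OC)OC)[O:3][C:5](=[O:4])[C:9]1=[O:8]` holds a five-membered ring with one oxygen atom among its members. Going round it, C7 carries a double bond to C10, C10 is joined to the ring oxygen O3, O3 to the carbonyl carbon C5, C5 to the other carbonyl carbon C9, and C9 back to C7. O4 is the carbonyl oxygen on C5, and O8 is the carbonyl oxygen on C9. Seven atoms carry labels: these five and the two carbonyl oxygens.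

Two groups stand on the ring. C7 bears a methyl ester group, attached through its carbonyl carbon. C10 bears a dimethoxymethyl group, a carbon with one hydrogen and two methoxy groups. These two groups carry no labels, and both are still in place on the same atoms in the product.

Two bonds break in this step, O3-C5 and C5-C9, and both belong to C5. No bond forms between atoms that were apart. The two breaks take C5 out of the ring with O4 still attached, and that pair leaves as `[C-:5]#[O+:4]`, in which C5-O4 rises to a triple bond. What remains of the ring opens to the chain `COC(=O)[C:7](=[C:9]=[O:8])[C:10](=[O:3])C(OC)OC`. In it, O3-C10 rises to a double bond, and O3 ends as a ketone oxygen on C10, next to the dimethoxymethyl group. C7-C10 drops to a single bond and C9-C7 rises to a double bond, so C7, C9 and O8 make up the ketene unit. C7 then stands between the ester carbonyl carbon, the ketone carbon C10 and the ketene carbon C9.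

Counted from the minimum at the reactant end of the path, the energies are electronic, at B3LYP-D3(BJ)/def2-SVP in the gas phase; how far a bond has come is measured by the share made of its change in Wiberg bond order from end to end of the path. This step's barrier is 25.0 kcal/mol and its reaction energy +11.8 kcal/mol. The saddle point has O3-C5 at 2.08 Å (bond order 0.23) and C5-C9 at 2.08 Å (bond order 0.36). There the two breaking bonds have come 67% of their way on the mean; in its class, 158 steps computed alike, the median is 69% and eight of ten lie between 65% and 74%: this step lies inside that span. Of these steps the half with a reaction energy of +18.8 kcal/mol or under has its saddle points at a median of 67%, the other half at 72%: in this class the bonds have come less far at the saddle points of the less uphill steps; this step is of the less uphill half. The 87 classes computed alike, cut in three by their median reaction energies: in the most downhill third (-107.9 kcal/mol to -31.5 kcal/mol) the classes' saddle points lie at a median of 27%, in the middle third at 39%, in the third at the uphill end (-9.5 kcal/mol to +39.7 kcal/mol) at 51%; this step's class, at +18.8 kcal/mol, is of the last third; for related steps textbooks know this direction, the more downhill the earlier the saddle point, as the Hammond postulate. Of every 100 steps of this step's class 78 have the bond in O3-C5's place further along at the saddle point, 0 the one in C5-C9's place, and in 22 the two are level or no call can be made; in this step O3-C5 is the further along. A next step of this step's class has 5 points to allow for around the class's median: eight of ten or more of its steps keep within that; less far the less uphill that next step is.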